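Note to self, straight from the drawing of `O=[C:9]=[CH:7]Br.C[C:1]1=[CH:5]C1>>C[C@:1]12C[C@H:5]1[C@@H:7](Br)[C:9]2=O`: C7 of the ketene carries a bromine and one hydrogen, C1 of the alkene carries a methyl group, and C5 carries one hydrogen. As drawn, from left to right, this step is a [2+2] cycloaddition of a ketene with an alkene to a cyclobutanone. In the ketene, C7 is double-bonded to C9, and C9 is double-bonded to oxygen. The alkene is a three-membered ring: C1 and C5 share the double bond, and a methylene carbon links them. On the right stands one molecule, a bicyclic ketone. New bonds: C7-C5 and C9-C1. C7-C9 drops to a single bond; C1-C5 drops to a single bond too. The four-membered ring runs C1, C5, C7, C9, and it shares C1-C5 with the three-membered ring. C1 ends up bonded to four carbons, C5 to three carbons and a hydrogen. C9 is the ring's carbonyl carbon, and the bromine stands next to it on C7. Only the level of the energy changes: the geometries are those of B3LYP-D3(BJ)/def2-SVP; the energies are electronic, in the gas phase; a reaction energy is the difference between the separate, relaxed molecules of the two sides. At B3LYP/def2-SVP this step's reaction energy is -53.1 kcal/mol; at B3LYP-D3(BJ)/def2-SVP it is -59.4 kcal/mol; the shift is -6.3 kcal/mol. For this class (85 counted steps), the median shift is -6.2 kcal/mol and eight of ten fall between -7.5 kcal/mol and -5.0 kcal/mol; this step, one of those counted, lies inside that span. For a further step in this class, the reaction energy at B3LYP-D3(BJ)/def2-SVP is estimated as the one at B3LYP/def2-SVP less 6.2 kcal/mol, give or take 1.3 kcal/mol (how far the span above reaches from its median); what the margin covers is the shift's spread among the counted steps, not the error of either level. For this step the rule yields -53.1 kcal/mol less 6.2 kcal/mol, that is -59.3 kcal/mol; the calculation at B3LYP-D3(BJ)/def2-SVP has -59.4 kcal/mol; the difference, 0.1 kcal/mol, is inside the margin.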